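Notes for later. Start at the reactant end of the path, where every bond is still as drawn on the left and nothing has started to change. The step, with labels on the reacting atoms: `COC(=O)[C:6]#[N+:1][S-:5].[CH:7]#[CH:3]>>COC(=O)[c:6]1[n:1][s:5][cH:3][cH:7]1`. As drawn, from left to right, this step is a 1,3-dipolar cycloaddition of a nitrile sulfide to an alkyne.

Left partner to begin with. The nitrile sulfide `COC(=O)[C:6]#[N+:1][S-:5]` is an open chain: the carbonyl carbon of the ester, then C6, then N1, then S5. C6 is drawn triple-bonded to N1. N1 carries the formal positive charge. S5, at the end of the chain, carries the formal negative charge and has one neighbour, N1. C6 has two neighbours, N1 and the carbonyl carbon of a methyl ester group, so the ester group stands directly on a reacting carbon.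

The other partner, the alkyne `[CH:7]#[CH:3]`, is two carbons, C7 and C3, joined by a triple bond. Each carries one hydrogen and nothing else, so neither reacting carbon of the alkyne has a substituent. Swapping C7 and C3 gives the same product as drawn.

Now the bonds. Two bonds form: C6-C7 joins the carbon end of the chain to one alkyne carbon, and S5-C3 joins the sulfur end to the other. Nothing on the list of changes is a bond that breaks. C6-N1 is drawn as a triple bond on the left and as a ring bond on the right, and C7-C3 is drawn the same way, triple on the left and a ring bond on the right.

The product `COC(=O)[c:6]1[cH:7][cH:3][s:5][n:1]1` has a five-membered ring. Walking round it: C6, N1, S5, C3, C7, and back to C6. The ester group stays on C6, outside the ring, with C6 between N1 and C7. C3 and C7 each keep their hydrogen, and C3 is now bonded to S5. The product is drawn with no formal charges. Counting neighbours from end to end: C6, C7 and C3 each go from two to three, S5 goes from one to two, and N1 has two at both ends of the step.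

Counted from the complex of the two partners, the energies are electronic, at B3LYP-D3(BJ)/def2-SVP in the gas phase; how far a bond has come is measured by the share made of its change in Wiberg bond order from end to end of the path. 7.2 kcal/mol up to the saddle point, -82.9 kcal/mol from end to end of the path. At the saddle point C6-C7 measures 2.25 Å (bond order 0.24) and S5-C3 measures 2.88 Å (bond order 0.19). The 205 steps of its class, computed alike, have a median of 18% for how far the two forming bonds have come at the saddle point, and eight of ten lie between 16% and 20%; here it is 17% on the mean: this step lies at the lower edge of that span, within a point of its end. These steps split at their median reaction energy, -75.4 kcal/mol: the more downhill half has its saddle points at a median of 17%, the other half at 19%: in this class the bonds have come less far at the saddle points of the more downhill steps; this step is of the more downhill half. Three classes, computed alike and ordered by their median reaction energies, each with that median and, behind it, the median of how far the bonds have come at its saddle points: this step's class, 205 steps: -75.4 kcal/mol, 18%; a 1,3-dipolar cycloaddition of a sulfine (a thiocarbonyl oxide) to an alkene, 299 steps: -30.6 kcal/mol, 37%; an electrocyclic ring opening of a cyclobutene, 210 steps: -9.5 kcal/mol, 45%. Eight of ten or more of the steps of this step's class keep within 2 points of its median; allow for as much on a next step of the class; less far the more downhill that next step is. For steps of this kind the more reliable ωB97M-V/def2-TZVP puts the reaction energy about 8 kcal/mol lower than B3LYP-D3(BJ)/def2-SVP does, which would make it about -91 kcal/mol for this step. At ωB97M-V/def2-TZVP the median reaction energy for this step's class would be about -83 kcal/mol in place of -75.4 kcal/mol. At ωB97M-V/def2-TZVP the median reaction energy for the 1,3-dipolar cycloaddition of a sulfine to an alkene would be about -27 kcal/mol in place of -30.6 kcal/mol.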